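In `C[O:8][C:6][CH2:9]c1cccc(C(F)(F)F)c1>>C[O:8]/[CH:6]=[CH:9]/c1cccc(C(F)(F)F)c1`, the bond H9-C6 has to be made and the bond H9-C9 has to be broken. The step drawn here, read from left to right, is a 1,2-shift of hydrogen in a singlet carbene.

What is the reactant? It is a neutral carbene centred on C6, which has two neighbours, O8 and C9, and carries no hydrogen. O8 bears a methyl group, so C6 carries a methoxy group.

What sits at the other reacting atom? C9 is a methylene carbon with two hydrogens, one of which is H9. Its remaining bond goes to a six-membered benzene ring. That ring bears a trifluoromethyl group in the meta position relative to the ring carbon attached to C9. The ring and the trifluoromethyl group carry no labels, and none of their bonds is among those that change.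

Which atoms exchange the hydrogen? C9 and C6 are directly bonded, so H9 passes between neighbouring atoms. The second hydrogen of C9 stays where it is, and no atom enters or leaves: reactant and product are isomers, and neither structure has a formal charge.

What happens to the bonds that join the heavy atoms? C9-C6 is drawn single in the carbene and rises to a double bond in the product. O8-C6 is drawn single on both sides.

What is new in the product? It is a methyl enol ether with the new H9-C6 bond and the new double bond between C6 and C9. C6 now bears the former H9 and the methoxy group, and C9 bears one hydrogen and the aryl ring. As drawn, the methoxy group and the aryl ring stand trans across the double bond.

B3LYP-D3(BJ)/def2-SVP for energies, geometries and harmonic frequencies alike, an ideal gas at 298.15 K and 1 atm; in this class one molecule passes through the saddle point, and barriers count from the reactant at its lowest located minimum. Added here are the changes in zero-point energy and thermal enthalpy and the entropy term, which is minus the temperature times the change in entropy. This reaction's barrier: 18.7 kcal/mol in electronic energy, 18.6 kcal/mol in free energy; the correction is -0.1 kcal/mol. 117 reactions counted for the class: a median correction of -1.6 kcal/mol, four in five between -2.6 kcal/mol and -0.8 kcal/mol; here it lies over that range. What to try on a further reaction of the class: take off 1.6 kcal/mol, allow a margin of 1.0 kcal/mol; at least four cases in five stayed inside that. Here: 18.7 kcal/mol less 1.6 kcal/mol leaves 17.1 kcal/mol, against 18.6 kcal/mol computed: 1.5 kcal/mol apart, outside the margin.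

How often such an estimate holds was counted on some computed cases of the class; for further cases it may hold less often.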